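`[H]/N=[C:9](\[CH:3]=[C:2](C)[CH3:4])[CH3:1]`

What does the drawing show? C9 carries a doubly bonded nitrogen with its hydrogen, the methyl carbon C1 and the alkene carbon C3. C3 is double-bonded to C2, and C2 bears two methyl groups, one of them C4, which holds H4. The reaction as drawn is `[H]/N=[C:9](\[CH:3]=[C:2](C)[CH3:4])[CH3:1]>>[CH4:1].C[C:2]([CH:3]=[C:9]=N)=[CH2:4]`. Read across the arrow, C1-H4 forms, C4-H4 breaks and C1-C9 breaks, and methane leaves. C4-C2 rises to a double bond, C2-C3 drops to a single bond and C9-C3 rises to a double bond. At the transition state C1, C9, C3, C2, C4 and H4 form a ring of six atoms.

The forecaster mistakenly reasoned that a methyl hydrogen on an alkene carbon would be strongly bound, though such a hydrogen is allylic and more weakly bound than one in an alkane. It expected C1 to be a good acceptor of hydrogen only once C1-C9 was breaking. The forecaster judged the step costly on both counts. The forecaster mistakenly took conjugation to be lost, though the product still has a conjugated diene, and reasoned that such a loss would leave the step endothermic, and that the transition state should be late. The forecaster pictured C4-H4 stretching first, while C1-H4 would complete last. The forecaster concluded that the path would run in one stage, since neither a radical pair nor a zwitterion should be stabilised.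

Two conventions come into play now. Unless something else is named, an energy here is an electronic energy at B3LYP-D3(BJ)/def2-SVP in the gas phase, and a barrier is counted from the minimum at the reactant end of the path. Further, by bond order is meant the Wiberg bond order in the IAO basis.

Look at H4 with its two carbons, and at C1-C9 beside them. Where do these three bonds stand on the climb? 6% into the stretch of the path in which the bonds change, the electronic energy at B3LYP-D3(BJ)/def2-SVP in the gas phase stands at 34.3 kcal/mol above the minimum at the reactant end of the path; C1-H4 is 1.97 Å long (bond order 0.02), C4-H4 is 1.08 Å long (0.92), C1-C9 is 1.83 Å long (0.89).

Where does the transition state lie? The transition state comes at 60% of the stretch of the path in which the bonds change. Look again at H4, held between C4 and C1. 60% into the stretch of the path in which the bonds change, the electronic energy at B3LYP-D3(BJ)/def2-SVP in the gas phase stands at 82.7 kcal/mol above the minimum at the reactant end of the path; C1-H4 is 1.40 Å long (bond order 0.45), C4-H4 is 1.39 Å long (0.46), C1-C9 is 2.23 Å long (0.36).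

How high does the transition state stand? The calculation finds a barrier in electronic energy above the minimum at the reactant end of the path at B3LYP-D3(BJ)/def2-SVP in the gas phase that comes to 82.7 kcal/mol. Beside it stands a barrier in electronic energy above the minimum at the reactant end of the path at ωB97M-V/def2-TZVP//B3LYP-D3(BJ)/def2-SVP in the gas phase that comes to 87.6 kcal/mol. The blind forecast of 72.0 kcal/mol for the barrier in electronic energy above the minimum at the reactant end of the path at B3LYP-D3(BJ)/def2-SVP in the gas phase was 10.7 kcal/mol too low.

Now the place of the transition state among the bond changes. The blind forecast that the transition state would be late does not hold: judged by how far the bond changes have come, the transition state is central.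

Do C4-H4 and C1-H4 change in sequence? C4-H4 reaches half of its change at 59% of the stretch of the path in which the bonds change, and C1-H4 reaches half of its change at 61% of that stretch. The blind forecast that C4-H4 would change before C1-H4 along the path stays open: the calculation does not settle it.

And C1-C9, the third bond? C1-C9 reaches half of its change at 53% of the stretch of the path in which the bonds change. The guess that C4-H4 would stretch first does not hold: C1-C9 stretches before it.

Does the path break into stages? The blind forecast that the path would run in one stage holds: the path has a single stage.

At 60% of the stretch of the path in which the bonds change the path is not yet at its end: the energy there lies 56.0 kcal/mol above the minimum at the product end of the path. The calculation gives a 26.7 kcal/mol reaction energy in electronic energy between the minima at the two ends of the path at B3LYP-D3(BJ)/def2-SVP in the gas phase.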